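`[CH:8]#[N+:7][NH-:4].Fc1cc(F)cc([C:1]#[CH:3])c1>>Fc1cc(F)cc(-[c:1]2[cH:8][n:7][nH:4][cH:3]2)c1`

`[CH:8]#[N+:7][NH-:4].c1coc([C:1]#[CH:3])n1>>c1coc(-[c:1]2[cH:8][n:7][nH:4][cH:3]2)n1`

As drawn, from left to right, either reaction is a 1,3-dipolar cycloaddition of a nitrile imine to an alkyne.

What stays the same in both reactions is the parent nitrile imine: a chain of three atoms in which C8, carrying one hydrogen, is triply bonded to the positively charged N7, and N7 is joined to the negatively charged N4, which also carries one hydrogen. The partner each time is a terminal alkyne, with C3 as the end carbon carrying hydrogen and C1 as the inner carbon. Two new bonds form, C8-C1 and N4-C3, and nothing is drawn as breaking. C1-C3 and C8-N7, both drawn triple in the reactants, end up as bonds of the new ring. The one group that changes sits directly on C1, an atom that gains a bond. In the 3,5-difluorophenyl member it is a benzene ring with two fluorines, each meta to the alkyne. In the oxazol-2-yl member it is a five-membered ring holding oxygen and nitrogen, attached through the carbon between them. Each product is a pyrazole with the ring atoms C1, C8, N7, N4 and C3, a hydrogen on N4, and the group still on C1.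

Either member's barrier starts from the separated molecules; at 1.0 kcal/mol or less a gap counts as too close to call; the geometries come from B3LYP-D3(BJ)/def2-SVP for both levels; the numbers compared are electronic energies in the gas phase.

At B3LYP/def2-SVP, the 3,5-difluorophenyl member has a barrier of 11.7 kcal/mol and the oxazol-2-yl member one of 7.3 kcal/mol; the oxazol-2-yl member's is the lower by 4.4 kcal/mol.

The barriers at B3LYP-D3(BJ)/def2-SVP are 6.5 kcal/mol for the 3,5-difluorophenyl member and 2.4 kcal/mol for the oxazol-2-yl member, a gap of 4.1 kcal/mol with the oxazol-2-yl member as the lower.

The barriers move by -5.2 kcal/mol for the 3,5-difluorophenyl member and by -4.9 kcal/mol for the oxazol-2-yl member between B3LYP/def2-SVP and B3LYP-D3(BJ)/def2-SVP: the gap (the oxazol-2-yl member's barrier less the 3,5-difluorophenyl member's) goes from -4.4 kcal/mol to -4.1 kcal/mol and so moves by 0.3 kcal/mol.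

Over 83 counted pairs, made of 97 reactions of this class, 5.8 kcal/mol is the median size of a barrier's move and 0.4 kcal/mol that of a gap's; eight of ten gaps move by 0.9 kcal/mol or less; 38 of the pairs have a gap that is called at B3LYP/def2-SVP: at B3LYP-D3(BJ)/def2-SVP the order is kept in 27 of these, turned round in none and too close to call in 11; this pair is among those counted.

If a further pair of this class is in question, take the gap at B3LYP/def2-SVP as the estimate of the gap at B3LYP-D3(BJ)/def2-SVP, usually to within 0.9 kcal/mol; a single barrier is another matter: its median move, 5.8 kcal/mol, is at least twice the gap's, 0.4 kcal/mol; none of these numbers says how accurate either level is.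

Here the gap moves by 0.3 kcal/mol, which is within the allowance of 0.9 kcal/mol; the order of the two holds, with the oxazol-2-yl member the lower at B3LYP/def2-SVP as at B3LYP-D3(BJ)/def2-SVP.

How often such an estimate holds was counted on some computed cases of the class; for further cases it may hold less often.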